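Look at the two partners in `Clc1cccc([C:7]#[N+:4][O-:9])c1.CCO[C:2]#[CH:5]>>CCO[c:2]1[o:9][n:4][c:7](-c2cccc(Cl)c2)[cH:5]1` and begin with what sits on the reacting atoms. What does C7 carry? It carries the chlorinated benzene ring, with the chlorine meta to C7, and it has a triple bond to N4. N4 bears a positive formal charge and is bonded to O9, which bears a negative one. So you have a chain of three atoms, C7, N4 and O9, with C7 and O9 at its ends. Now the other partner. C2 carries the ethoxy group through its oxygen, and C5, its neighbour across the triple bond, carries one hydrogen. You have two ends there as well, C2 and C5. Which end goes to which? The drawn product tells you: C7 binds C5, and O9 binds C2.

The step drawn here, read from left to right, is a 1,3-dipolar cycloaddition of a nitrile oxide to an alkyne.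

Two bonds form, C7-C5 and O9-C2. The product as drawn holds a five-membered ring. Walk round it and you pass C2, O9, N4, C7 and C5, then come back to C2. The ethoxy group stays on C2, the chlorinated ring stays on C7, and the hydrogen stays on C5.

The drawing leaves two things open for you: where the transition state lies on the path, and in which sequence the two new bonds appear. You need the ground rules for the numbers now. For all that comes, unless something else is named, barriers are counted from the complex of the two partners and given in electronic energy, in the gas phase, at B3LYP-D3(BJ)/def2-SVP. Likewise, bond orders are Wiberg bond orders in the IAO basis and charges are IAO charges.

Keep your eye on C7-C5 and O9-C2. The point at 1% of the stretch of the path in which the bonds change has an electronic energy at B3LYP-D3(BJ)/def2-SVP in the gas phase of 11.1 kcal/mol above the complex of the two partners, with 2.42 Å for C7-C5 (bond order 0.09), 2.93 Å for O9-C2 (0.04).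

Where does the transition state lie? 16% of the stretch of the path in which the bonds change lies before the transition state. Early or late is judged here by the bond orders: on average the two forming bonds have come 17% of their way at the transition state (early under 40%, late over 60%), which makes it early; the place on the way, in per cent of the stretch, is a second measure.

How high does it stand? The climb comes out as a 14.3 kcal/mol barrier at B3LYP-D3(BJ)/def2-SVP in the gas phase, in electronic energy, above the complex of the two partners. Beside it stands an 18.4 kcal/mol barrier at ωB97M-V/def2-TZVP//B3LYP-D3(BJ)/def2-SVP in the gas phase, in electronic energy, above the complex of the two partners.

Do C7-C5 and O9-C2 change together or one after the other? Along the path C7-C5 changes before O9-C2. C7-C5 reaches half of its change at 31% of the stretch of the path in which the bonds change, and O9-C2 reaches half of its change at 66% of that stretch. The path runs in one stage.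

Now return to O9-C2, and to C7-C5 beside it. The point at 74% of the stretch of the path in which the bonds change has an electronic energy at B3LYP-D3(BJ)/def2-SVP in the gas phase of 37.3 kcal/mol below the complex of the two partners, with 1.49 Å for C7-C5 (bond order 1.08), 1.93 Å for O9-C2 (0.67).

The point at 74% of that stretch is not the path's end: its energy stands 46.2 kcal/mol above the minimum at the product end of the path. For the step as a whole, the calculation finds a -83.5 kcal/mol reaction energy at B3LYP-D3(BJ)/def2-SVP in the gas phase, in electronic energy, between the minima at the two ends of the path.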